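`c1ccc(O[C:9]([CH:1]=[C:7]=[O:2])=[O:4])cc1.C=C[CH:8]=[O:3]`

The bonds I have to make are O4-C8 and C7-O3, and I read them off this reaction: `c1ccc(O[C:9]([CH:1]=[C:7]=[O:2])=[O:4])cc1.C=C[CH:8]=[O:3]>>C=C[C@@H:8]1[O:4][C:9](Oc2ccccc2)=[CH:1][C:7](=[O:2])[O:3]1`. As drawn, from left to right, this step is a [4+2] cycloaddition of an alpha-oxoketene with a carbonyl compound to a 1,3-dioxin-4-one.

The left side holds two molecules. The first is a ketene: C7 carries O2 and is double-bonded to C1, and C1 has one hydrogen and is joined to C9. C9 is the carbonyl carbon of a phenyl ester, with O4 as its carbonyl oxygen and a phenoxy group as its other substituent. The second molecule is acrolein, whose aldehyde carbon C8 is double-bonded to O3 and carries one hydrogen and a vinyl group. The right side holds one molecule, in which O4 is tied to C8 and O3 is tied to C7. No atom leaves its partner in this step. C8-O3 drops to a single bond, O4-C9 drops to a single bond, C1-C7 drops to a single bond, and C9-C1 rises to a double bond. The new heterocycle is six-membered. Its atoms run C8, O4, C9, C1, C7, O3 and back to C8. In the product, C7 is a carbonyl carbon holding O2 and bonded to O3. C9 carries O4 and the phenoxy group on its carbon-carbon double bond, and C1 keeps its one hydrogen there. C8 bears two ring oxygens, a hydrogen and the vinyl group, and it is a stereocentre, drawn as a single enantiomer.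

All energies are electronic energies in the gas phase; both levels are run on one set of geometries, from B3LYP-D3(BJ)/def2-SVP; reaction energies are differences between the separate, relaxed molecules of the two sides. For this step the calculation gives a reaction energy of -16.8 kcal/mol at B3LYP-D3(BJ)/def2-SVP and of -9.9 kcal/mol at B3LYP-D3(BJ)/def2-TZVP: the reaction energy shifts by +6.9 kcal/mol. Over 473 counted steps of this class, the same change of level shifts the reaction energy by +7.6 kcal/mol in the median, by +6.4 kcal/mol to +9.2 kcal/mol in eight of ten; among those counted, this step lies inside that span. Given a further step of the class, add 7.6 kcal/mol to its reaction energy at B3LYP-D3(BJ)/def2-SVP to estimate the one at B3LYP-D3(BJ)/def2-TZVP, give or take 1.6 kcal/mol (how far that span reaches from its median); such a margin covers the move from one level to the other and says nothing of the error left at the second. On this step: -16.8 kcal/mol plus 7.6 kcal/mol gives -9.2 kcal/mol; the value computed at B3LYP-D3(BJ)/def2-TZVP is -9.9 kcal/mol; the difference, 0.7 kcal/mol, is inside the margin. On the same geometries the more reliable ωB97M-V/def2-TZVP gives this step a reaction energy of -16.6 kcal/mol.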